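The bonds to be made and broken stand in the labels of `C[c:10]1[n:11][cH:6][cH:4][n:3][n:2]1.CCC[CH:8]=[CH2:9]>>CCC[C@@H:8]1[C@:10]2(C)[N:11]=[CH:6][C@@H:4]([N:3]=[N:2]2)[CH2:9]1`. As drawn, from left to right, this step is a Diels-Alder reaction of an azine with an alkene. Two new bonds are needed, C10-C8 and C4-C9, and each joins a carbon of the azine to a carbon of the alkene. Nothing is broken outright: every atom of the two reactants stays in the product `CCC[C@H]1C[C@H]2C=N[C@]1(C)N=N2`, and each bond drawn in them remains a bond there.

The other changes are changes of order. C8-C9, the double bond of the alkene `C=CCCC`, drops to a single bond. The azine `C[c:10]1[n:11][cH:6][cH:4][n:3][n:2]1` is a six-membered ring of three carbon and three nitrogen atoms, and all six of its ring bonds take part. C10-N2, N3-C4, C10-N11 and C6-C4 each drop to a single bond. N2-N3 rises to a double bond, and N11-C6 rises to a double bond.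

Now the reacting atoms and what they carry. C10 and C4 are linked through N2 and N3 along one side of the azine ring and through N11 and C6 along the other. C10 bears the methyl group and has a nitrogen on each side, N2 and N11. C4 bears a hydrogen and has N3 and C6 as neighbours, and C6 bears a hydrogen as well. On the alkene, C8 carries the propyl group and one hydrogen, while C9 is a methylene end with two hydrogens.

The new bonds therefore pair the atoms in a definite way. C10-C8 joins the methyl-bearing ring carbon to the propyl-bearing alkene carbon, and C4-C9 joins the hydrogen-bearing ring carbon to the methylene end. In the product, C10 has four bonds, to the methyl carbon, N2, N11 and C8, and it has lost its place in a flat drawing of a single ring. C10 and C4 are the two bridgeheads of a bicyclic skeleton. Three bridges of two atoms each connect them: N2 and N3, joined by a double bond; N11 and C6, joined by a double bond; and C8 and C9, joined by a single bond. The propyl group stays on C8, next to the methyl-bearing bridgehead C10.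

At B3LYP-D3(BJ)/def2-SVP in the gas phase: electronic energies, counted from the complex of the two partners; a bond's progress is the share made of its change in Wiberg bond order between the path's two ends. The step has a barrier of 22.5 kcal/mol and a reaction energy of -8.6 kcal/mol. The saddle point in numbers: C10-C8 2.21 Å (bond order 0.36) and C4-C9 2.07 Å (bond order 0.44). The 210 steps of its class, computed alike, have a median of 42% for how far the two forming bonds have come at the saddle point, and eight of ten lie between 39% and 44%; here it is 42% on the mean: this step lies inside that span. Of these steps the half with a reaction energy of -7.0 kcal/mol or under has its saddle points at a median of 41%, the other half at 43%: in this class the bonds have come less far at the saddle points of the more downhill steps; this step is of the more downhill half. The 87 classes computed alike, cut in three by their median reaction energies: in the most downhill third (-107.9 kcal/mol to -31.5 kcal/mol) the classes' saddle points lie at a median of 27%, in the middle third at 39%, in the third at the uphill end (-9.5 kcal/mol to +39.7 kcal/mol) at 51%; this step's class, at -7.0 kcal/mol, is of the last third; for related steps textbooks know this direction, the more downhill the earlier the saddle point, as the Hammond postulate. Eight of ten or more of the steps of this step's class keep within 3 points of its median; allow for as much on a next step of the class; less far the more downhill that next step is. With the geometries unchanged, a better level, ωB97M-V/def2-TZVP, gives this step a reaction energy of -14.2 kcal/mol. At ωB97M-V/def2-TZVP the median reaction energy for this step's class would be about -13 kcal/mol in place of -7.0 kcal/mol.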